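Look at the two molecules as drawn, `C[C:8]#[N+:6][CH2-:4]` and `CCO[C:7](C)=[CH2:2]`. What sits on the reacting atoms? In `[CH2-:4][N+:6]#[C:8]C` C8 carries a methyl group and is tied by a triple bond to N6, which bears the positive charge; N6 in turn holds C4, a bare methylene end with the negative charge. In `[CH2:2]=[C:7](C)OCC` C7 carries an ethoxy group and a methyl group, while C2, its partner in the double bond, is a bare methylene end. So you have one substituted and one unsubstituted carbon on each side.

Which bonds can form? There are two ways, and each makes two new bonds. If C8 meets C2, C4 meets C7: `C[C:8]#[N+:6][CH2-:4].CCO[C:7](C)=[CH2:2]>>CCO[C@@:7]1(C)[CH2:4][N:6]=[C:8](C)[CH2:2]1`. This is the substituted carbon at unsubstituted carbon path, named for C8 landing on the bare C2, and it ends in `CCO[C@@:7]1(C)[CH2:4][N:6]=[C:8](C)[CH2:2]1`. If C8 meets C7, C4 meets C2: `C[C:8]#[N+:6][CH2-:4].CCO[C:7](C)=[CH2:2]>>CCO[C@@:7]1(C)[C:8](C)=[N:6][CH2:4][CH2:2]1`. This is the substituted carbon at substituted carbon path, and it ends in `CCO[C@:7]1(C)[CH2:2][CH2:4][N:6]=[C:8]1C`. On both paths C2-C7 drops to a single bond, and N6-C8 drops from a triple to a double bond.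

What would a forecaster who saw only the structures expect? The forecaster reasoned that the empty orbital of this nitrile ylide would be concentrated on C8 and that the filled orbital of the enol ether would be concentrated on C2. That pairing should join C8 to C2 and C4 to C7. The forecaster argued that the filled orbital on C4 would reach for an empty alkene orbital that should be larger on C7. The forecaster judged that a bond between C8 and C7 would join the two most substituted atoms and count against the other path. The forecaster expected that the substituted carbon at unsubstituted carbon path would have the lower barrier. The forecaster guessed a size for the gap between the two barriers as well.

Read every energy from here on this way: unless something else is named, barriers are counted from the separated molecules and given in electronic energy, in the gas phase, at ωB97M-V/def2-TZVP//B3LYP-D3(BJ)/def2-SVP. On the order of the two barriers, the blind forecast that the substituted carbon at unsubstituted carbon path would have the lower barrier does not hold: the barrier in electronic energy above the separated molecules at ωB97M-V/def2-TZVP//B3LYP-D3(BJ)/def2-SVP in the gas phase on the substituted carbon at substituted carbon path, 11.8 kcal/mol, is lower than that on the substituted carbon at unsubstituted carbon path, 15.1 kcal/mol. The blind forecast of 4.0 kcal/mol for the gap by which the substituted carbon at unsubstituted carbon path would lie below the other, both barriers taken in electronic energy above the separated molecules at ωB97M-V/def2-TZVP//B3LYP-D3(BJ)/def2-SVP in the gas phase, came out 7.3 kcal/mol too large.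

How far have the new bonds come at each transition state? Here by bond order is meant the Wiberg bond order in the IAO basis, at B3LYP-D3(BJ)/def2-SVP. Take the substituted carbon at unsubstituted carbon path: C8-C2 stands at 26% of its change in bond order at the transition state of the substituted carbon at unsubstituted carbon path, and C4-C7 stands at 27% of its change in bond order. At the transition state of the substituted carbon at unsubstituted carbon path, C4-C7 and C8-C2 are about equally far along. Now the other path: C8-C7 stands at 26% of its change in bond order at the transition state of the substituted carbon at substituted carbon path, and C4-C2 stands at 26% of its change in bond order. At the transition state of the substituted carbon at substituted carbon path, C4-C2 and C8-C7 are about equally far along.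

Where on the path do these saddle points sit? The transition state is early in both paths. Set side by side, the two paths are about the same in the mean share of their change in bond order that the two forming bonds have made and the synchronicity, all at the transition state.

Now the comparison you came for. In the calculation, the substituted carbon at substituted carbon path is favoured over the substituted carbon at unsubstituted carbon path, of the paths computed: the barrier in electronic energy above the separated molecules at ωB97M-V/def2-TZVP//B3LYP-D3(BJ)/def2-SVP in the gas phase of the substituted carbon at unsubstituted carbon path lies 3.3 kcal/mol above that of the substituted carbon at substituted carbon path.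

And what about the two products? The reaction energy in electronic energy between the separate, relaxed molecules of the two sides at ωB97M-V/def2-TZVP//B3LYP-D3(BJ)/def2-SVP in the gas phase on the substituted carbon at substituted carbon path, -72.4 kcal/mol, and that on the substituted carbon at unsubstituted carbon path, -73.0 kcal/mol, are about the same. Last, here is a second pair of barriers for you to set beside the first: the barrier in electronic energy above the separated molecules at B3LYP-D3(BJ)/def2-SVP in the gas phase on the substituted carbon at substituted carbon path, 8.8 kcal/mol, is lower than that on the substituted carbon at unsubstituted carbon path, 11.4 kcal/mol.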